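Look at `C[Si](C)(C)O[C@@H:6]1[CH2:4][O:2][C:1]1=O` as drawn and start with the groups. The ring in the drawing has four atoms. It runs C1, O2, C4, C6 and back to C1. C1 carries the carbonyl oxygen, C6 carries the trimethylsilyloxy group and one hydrogen, and C4 is a plain methylene between O2 and C6.

What has to happen to reach `C[Si](C)(C)O[CH:6]=[C:1]=O` and `[CH2:4]=[O:2]`? Two bonds of the ring break: C6-C4 and O2-C1. C6-C1 rises to a double bond, and C4-O2 rises to a double bond. So the ring comes apart into two fragments, one with C1 and C6, the other with C4 and O2, which is formaldehyde. The carbonyl oxygen stays on C1 and the silyloxy group stays on C6, so both groups end up in the same fragment.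

The saddle point of this step and the minima on both sides were optimised at B3LYP-D3(BJ)/def2-SVP in the gas phase. Every other level you meet today is a single point on those geometries. So what is open? How high is this barrier, and how far does the number differ from one level to another?

You need the convention for the numbers now: energies are given in electronic energy at B3LYP-D3(BJ)/def2-SVP in the gas phase, unless something else is named, and a barrier is counted from the reactant at its lowest located minimum. What does a change of basis set alone do? Set against B3LYP-D3(BJ)/def2-SVP, B3LYP-D3(BJ)/def2-TZVP//B3LYP-D3(BJ)/def2-SVP lowers the barrier, counted from the reactant at its lowest located minimum, by 3.3 kcal/mol, both in electronic energy in the gas phase. Now take the other levels, one name at a time. Set against B3LYP-D3(BJ)/def2-SVP, M06-2X/def2-TZVP//B3LYP-D3(BJ)/def2-SVP raises the barrier, counted from the reactant at its lowest located minimum, by 5.6 kcal/mol, both in electronic energy in the gas phase. Going on to the next name, set against B3LYP-D3(BJ)/def2-SVP, PBE0-D3(BJ)/def2-SVP//B3LYP-D3(BJ)/def2-SVP raises the barrier, counted from the reactant at its lowest located minimum, by 7.5 kcal/mol, both in electronic energy in the gas phase. And for the last name on your list, set against B3LYP-D3(BJ)/def2-SVP, ωB97X-D/6-311+G(d,p)//B3LYP-D3(BJ)/def2-SVP raises the barrier, counted from the reactant at its lowest located minimum, by 6.9 kcal/mol, both in electronic energy in the gas phase.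

Those were shifts. What are the barriers themselves? Take them in the same order, starting from the geometry's own level. For this saddle point, the barrier in electronic energy above the reactant at its lowest located minimum in the gas phase, always with the saddle point and the minima on both sides as optimised at B3LYP-D3(BJ)/def2-SVP, comes to 53.7 kcal/mol at B3LYP-D3(BJ)/def2-SVP, 50.4 kcal/mol at B3LYP-D3(BJ)/def2-TZVP, 59.3 kcal/mol at M06-2X/def2-TZVP, 61.2 kcal/mol at PBE0-D3(BJ)/def2-SVP and 60.7 kcal/mol at ωB97X-D/6-311+G(d,p).

What about the two sides of the step, the four-membered ring on one and the two separate products on the other? Between those two sides the calculation has a reaction energy in electronic energy between the separate, relaxed molecules of the two sides at B3LYP-D3(BJ)/def2-SVP in the gas phase that comes to 46.9 kcal/mol. Going down your list of names, you then read a reaction energy in electronic energy between the separate, relaxed molecules of the two sides at B3LYP-D3(BJ)/def2-TZVP//B3LYP-D3(BJ)/def2-SVP in the gas phase that comes to 40.6 kcal/mol. Then comes a reaction energy in electronic energy between the separate, relaxed molecules of the two sides at M06-2X/def2-TZVP//B3LYP-D3(BJ)/def2-SVP in the gas phase that comes to 45.7 kcal/mol. Next stands a reaction energy in electronic energy between the separate, relaxed molecules of the two sides at PBE0-D3(BJ)/def2-SVP//B3LYP-D3(BJ)/def2-SVP in the gas phase that comes to 55.0 kcal/mol. Closing the row, you have a reaction energy in electronic energy between the separate, relaxed molecules of the two sides at ωB97X-D/6-311+G(d,p)//B3LYP-D3(BJ)/def2-SVP in the gas phase that comes to 46.4 kcal/mol.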